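`C#[C:4][CH:8](C)[NH:1][C:2](C)=O`

C2-C4 has to form, C8-C4 and N1-C2 have to break: `C#[C:4][CH:8](C)[NH:1][C:2](C)=O>>[H]/[N:1]=[CH:8]/C.C#[C:4][C:2](C)=O`. The steps classed with this one are steps that start from one molecule, taken from two public data sets and computed anew; they share one pattern of bonds with it: a carbon-carbon bond forms, a carbon-carbon bond breaks, a carbon-nitrogen bond breaks and a carbon-nitrogen single bond becomes a double bond. The sorting looks at the changing bonds and at which of them share an atom, at nothing beyond in the molecule; the members hold up to 10 non-hydrogen atoms.

Notes to self on the atoms. The reactant `C#[C:4][CH:8](C)[NH:1][C:2](C)=O` is one open-chain amide, and no atom on either side carries a formal charge. N1 is the amide nitrogen and bears one hydrogen. C2 is the carbonyl carbon: besides N1 it bears a methyl group and the carbonyl oxygen. C8 bears one hydrogen and a methyl group, and it links N1 to the alkyne. C4 is the inner alkyne carbon, triple-bonded to a terminal carbon that carries a hydrogen; its single bond goes to C8. At the saddle point the reacting atoms form a ring of four atoms, running C2, N1, C8, C4. C8-N1 rises to a double bond. One molecule gives two. The ketone `C#[C:4][C:2](C)=O` has C2 bearing the methyl group, the carbonyl oxygen and now C4, with the alkyne attached directly to the carbonyl carbon. The imine `[H]/[N:1]=[CH:8]/C` has C8 bearing its methyl group and hydrogen, double-bonded to N1, and N1 bearing its hydrogen.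

The two barriers are taken from the minimum at the reactant end of the path; one level serves throughout, B3LYP-D3(BJ)/def2-SVP, for geometries and harmonic frequencies too; free energies are for an ideal gas at 1 atm, 298.15 K; in this class one molecule passes through the saddle point. To the electronic barrier are added the changes in zero-point energy and thermal enthalpy and the entropy term, which is minus the temperature times the change in entropy. In electronic energy the barrier is 85.0 kcal/mol, in free energy 82.4 kcal/mol: this step's correction comes to -2.6 kcal/mol. 151 steps of the class are counted: their median correction is -3.0 kcal/mol, and four of five run from -4.1 kcal/mol to -1.5 kcal/mol; this step's correction lies inside that range. On a further step of the class take 3.0 kcal/mol off the electronic barrier and keep a margin of 1.5 kcal/mol: that held in at least four of five counted steps. What the median correction gives here, 82.0 kcal/mol, misses the computed 82.4 kcal/mol by 0.4 kcal/mol: inside the margin.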